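`[H]/[N:9]=[CH:8]/[N:3](N)[C:4]#N`

Is N9-C4 the bond to be made and N3-C4 the bond to be broken in `[H]/[N:9]=[CH:8]/[N:3](N)[C:4]#N>>N#[C:4][NH:9]/[CH:8]=[N:3]/N`? The class of this step gathers steps that start from one molecule, drawn from two public data sets and recomputed alike, in each of which, as here, a carbon-nitrogen bond forms, a carbon-nitrogen bond breaks, a carbon-nitrogen single bond becomes a double bond and a carbon-nitrogen double bond becomes a single bond. Of a structure only the changing bonds, and which of them have an atom in common, decide on membership; 9 non-hydrogen atoms is the largest member's size.

What stands at the reacting atoms in the reactant? N3 is a nitrogen with three single bonds: to C8, to C4 and to an amino group. C4 is the carbon of a cyano group, triple-bonded to its nitrogen. C8 bears one hydrogen and is double-bonded to N9, and N9 bears one hydrogen of its own.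

Where do the reacting atoms lie? They form an open chain, with N9 at one end and C4 at the other, and C8 and N3 between them. At the saddle point these reacting atoms form a ring of four atoms.

What is new in the product? N9-C4 is the new bond, and N3-C4 is lost. N3-C8 rises to a double bond, and C8-N9 drops to a single bond. N9 now bears the cyano group and its hydrogen, and N3 bears the amino group alone beside its double bond to C8.

Both barriers are electronic energies in the gas phase, counted from the minimum at the reactant end of the path, on geometries from B3LYP-D3(BJ)/def2-SVP.

43.8 kcal/mol at B3LYP-D3(BJ)/def2-SVP, 44.2 kcal/mol at ωB97M-V/def2-TZVP: this step's barrier moves by +0.4 kcal/mol between the two. The class's own record, 83 steps computed alike: a median move of -0.6 kcal/mol, eight of ten from -2.2 kcal/mol to +4.5 kcal/mol: this step lies inside that span. The class's median move, -0.6 kcal/mol, is smaller than the allowance: on a next step of this class computed alike it is the allowance that counts: 5.1 kcal/mol around the barrier at B3LYP-D3(BJ)/def2-SVP with the median added, as in eight of ten or more of these steps. Left as it stands, this step's 43.8 kcal/mol at B3LYP-D3(BJ)/def2-SVP lies 0.4 kcal/mol from its barrier at ωB97M-V/def2-TZVP; adding the median gives 43.2 kcal/mol and leaves 1.0 kcal/mol: within the allowance; here the barrier at B3LYP-D3(BJ)/def2-SVP taken as it is lies nearer than the sum. This step belongs to the 83 steps counted.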